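`C[Si](C)(C)/[CH:1]=[CH:7]/[CH2:4][SiH2:3]C>>C[Si](C)(C)[C@H:1]([SiH2:3]C)[CH:7]=[CH2:4]`

`C[SiH2:3][CH2:4]/[CH:7]=[CH:1]/c1ccc(F)cc1>>C[SiH2:3][C@H:1](c1ccc(F)cc1)[CH:7]=[CH2:4]`

The two reactions shown share their class: either one, taken from left to right as drawn, is a 1,3-silyl shift of an allylsilane.

Same in both: a silicon, Si3, carrying one methyl group and two hydrogens, and a chain of three carbons, C4, C7 and C1. Left-hand side of each reaction: Si3 is bonded to C4, a methylene carbon, and C7 and C1 share a double bond. Right-hand side: Si3 is bonded to C1, and C4 is a methylene end double-bonded to C7. So Si3-C1 forms and Si3-C4 breaks. C4-C7 rises to a double bond and C7-C1 drops to a single bond. C1 is a stereocentre on the right-hand side.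

The one group changed is the substituent on C1. In the trimethylsilyl member it is a silicon bearing three methyl groups; in the 4-fluorophenyl member it is a benzene ring with fluorine opposite the ring carbon attached to C1. On both sides of both reactions this group sits directly on C1, an atom whose bonds change. On the left-hand side it is at the opposite end of the chain from Si3. On the right-hand side it shares C1 with Si3.

Either member's reaction energy is a difference between the reactant and the product, each at its lowest located minimum: right-hand side less left-hand side; which member has the lower, that is the more negative, reaction energy is said only for differences above 1.0 kcal/mol; the structures of reactants and products were optimised once, at B3LYP-D3(BJ)/def2-SVP, and their harmonic frequencies come from that level too; the level B3LYP-D3(BJ)/def2-SVP and the gas phase are common to the four reaction energies; free energy is meant at 298.15 K, with each molecule as an ideal gas at 1 atm.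

The trimethylsilyl member has a reaction energy of -0.5 kcal/mol in electronic energy, the 4-fluorophenyl member one of 6.2 kcal/mol; the trimethylsilyl member's reaction energy is the lower of the two, by 6.7 kcal/mol.

In free energy, -0.2 kcal/mol is computed as the reaction energy of the trimethylsilyl member, 6.3 kcal/mol as that of the 4-fluorophenyl member; the trimethylsilyl member's reaction energy is the lower of the two, by 6.5 kcal/mol.

Run the 4-fluorophenyl member's reaction forwards and the trimethylsilyl member's backwards, on paper: the energy of that exchange is the 4-fluorophenyl member's reaction energy less the trimethylsilyl member's.

The trimethylsilyl member's reaction energy shifts by +0.3 kcal/mol between electronic energy and free energy; the 4-fluorophenyl member's shifts by +0.1 kcal/mol; the difference reads +6.7 kcal/mol in electronic energy and +6.5 kcal/mol in free energy and so changes by 0.2 kcal/mol.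

The count for this class covers 241 pairs built from 183 reactions: by size, reaction energies shift by 0.4 kcal/mol in the median and differences change by 0.4 kcal/mol; eight in ten differences change by no more than 0.9 kcal/mol; a lower member can be named in electronic energy in 133 pairs: in free energy the same member is lower in 111, the other in none, and the call is too close in 22; that count includes this pair.

For one more pair from the class, take the difference in free energy to be its value in electronic energy: within 0.9 kcal/mol of that value eight times out of ten; the lower member stays the lower in 111 of 133 pairs that can be ranked; single reaction energies are shifted no more than differences in this class: 0.4 kcal/mol against 0.4 kcal/mol in the median; the counts compare one setting with the other and give no verdict on the harmonic treatment.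

Held against that rule, this pair's difference changes by 0.2 kcal/mol, within the rule's 0.9 kcal/mol; and the trimethylsilyl member keeps the lower reaction energy from electronic energy to free energy.

How often such an estimate holds was counted on some computed cases of the class; for further cases it may hold less often.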